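In `COC(=O)[C:2]1=[C:5](F)[C@H:7]2O[C@@H:4]1[CH:1]=[CH:9]2` the ester group stands on C2 and a fluorine atom on C5, and a double bond joins these two carbons. C5 is bonded to C7 and C2 to C4. The bridging oxygen links C7 and C4, and each of these two carbons carries one hydrogen. C9 and C1, also with one hydrogen each, share the other double bond.

What happens to these atoms? The step as drawn is `COC(=O)[C:2]1=[C:5](F)[C@H:7]2O[C@@H:4]1[CH:1]=[CH:9]2>>COC(=O)[C:2]#[C:5]F.o1[cH:7][cH:9][cH:1][cH:4]1`. As drawn, from left to right, this step is a retro-Diels-Alder loss of an alkyne from a 7-oxanorbornadiene to a furan. C7-C5 and C4-C2 break. C2-C5 ends as the triple bond of the alkyne. In the furan, C7-C9 and C1-C4 rise to double bonds, and C9-C1 drops to a single bond.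

How high is the saddle point of this change, and how far does the number differ from level to level? The saddle point and the minima on both sides were optimised at B3LYP-D3(BJ)/def2-SVP, and every other level here is a single point on those geometries. Unless something else is named, an energy here is an electronic energy at B3LYP-D3(BJ)/def2-SVP in the gas phase, and a barrier is counted from the reactant at its lowest located minimum. The calculation finds a barrier in electronic energy above the reactant at its lowest located minimum at B3LYP-D3(BJ)/def2-SVP in the gas phase that comes to 42.9 kcal/mol. The whole step carries a reaction energy of 30.2 kcal/mol in electronic energy between the separate, relaxed molecules of the two sides at B3LYP-D3(BJ)/def2-SVP in the gas phase.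

What comes of exchanging the basis set alone? Two single points keep the functional of the geometry's level. One of them yields a barrier in electronic energy above the reactant at its lowest located minimum at B3LYP-D3(BJ)/6-31G(d)//B3LYP-D3(BJ)/def2-SVP in the gas phase that comes to 44.0 kcal/mol. For the whole step it has a reaction energy of 33.4 kcal/mol in electronic energy between the separate, relaxed molecules of the two sides at B3LYP-D3(BJ)/6-31G(d)//B3LYP-D3(BJ)/def2-SVP in the gas phase. Going from B3LYP-D3(BJ)/def2-SVP to B3LYP-D3(BJ)/6-31G(d)//B3LYP-D3(BJ)/def2-SVP, in electronic energy in the gas phase, raises the barrier, counted from the reactant at its lowest located minimum, by 1.1 kcal/mol. The other single point yields a barrier in electronic energy above the reactant at its lowest located minimum at B3LYP-D3(BJ)/def2-TZVP//B3LYP-D3(BJ)/def2-SVP in the gas phase that comes to 40.6 kcal/mol. Its figure for the whole step is a reaction energy of 26.6 kcal/mol in electronic energy between the separate, relaxed molecules of the two sides at B3LYP-D3(BJ)/def2-TZVP//B3LYP-D3(BJ)/def2-SVP in the gas phase. Going from B3LYP-D3(BJ)/def2-SVP to B3LYP-D3(BJ)/def2-TZVP//B3LYP-D3(BJ)/def2-SVP, in electronic energy in the gas phase, lowers the barrier, counted from the reactant at its lowest located minimum, by 2.3 kcal/mol.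

And with another functional? The next level exchanges functional and basis set at once. It arrives at a barrier in electronic energy above the reactant at its lowest located minimum at M06-2X/6-311+G(d,p)//B3LYP-D3(BJ)/def2-SVP in the gas phase that comes to 47.5 kcal/mol. The whole step comes out with a reaction energy of 30.7 kcal/mol in electronic energy between the separate, relaxed molecules of the two sides at M06-2X/6-311+G(d,p)//B3LYP-D3(BJ)/def2-SVP in the gas phase. Going from B3LYP-D3(BJ)/def2-SVP to M06-2X/6-311+G(d,p)//B3LYP-D3(BJ)/def2-SVP, in electronic energy in the gas phase, raises the barrier, counted from the reactant at its lowest located minimum, by 4.6 kcal/mol.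

Two levels remain, each with a functional of its own. The first of the two also exchanges the basis set, and it arrives at a barrier in electronic energy above the reactant at its lowest located minimum at ωB97M-V/def2-TZVP//B3LYP-D3(BJ)/def2-SVP in the gas phase that comes to 51.2 kcal/mol. For the whole step it has a reaction energy of 33.8 kcal/mol in electronic energy between the separate, relaxed molecules of the two sides at ωB97M-V/def2-TZVP//B3LYP-D3(BJ)/def2-SVP in the gas phase. Going from B3LYP-D3(BJ)/def2-SVP to ωB97M-V/def2-TZVP//B3LYP-D3(BJ)/def2-SVP, in electronic energy in the gas phase, raises the barrier, counted from the reactant at its lowest located minimum, by 8.3 kcal/mol. The last level keeps the basis set of the geometry's level and exchanges only the functional. Its barrier is a barrier in electronic energy above the reactant at its lowest located minimum at ωB97X-D/def2-SVP//B3LYP-D3(BJ)/def2-SVP in the gas phase that comes to 51.3 kcal/mol. The whole step stands at a reaction energy of 34.3 kcal/mol in electronic energy between the separate, relaxed molecules of the two sides at ωB97X-D/def2-SVP//B3LYP-D3(BJ)/def2-SVP in the gas phase. Going from B3LYP-D3(BJ)/def2-SVP to ωB97X-D/def2-SVP//B3LYP-D3(BJ)/def2-SVP, in electronic energy in the gas phase, raises the barrier, counted from the reactant at its lowest located minimum, by 8.4 kcal/mol.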